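`C[C:1](C)(C(=O)C(F)(F)F)[C:6](=O)[N:9]=[N+:2]=[N-:4]>>C[C:1](C)(C(=O)C(F)(F)F)[N:9]=[C:6]=O.[N:2]#[N:4]`

`CO[C:1](C)(C)[C:6](=O)[N:9]=[N+:2]=[N-:4]>>CO[C:1](C)(C)[N:9]=[C:6]=O.[N:2]#[N:4]`

One class holds both reactions shown: taken from left to right as drawn, either one is a Curtius rearrangement.

One group differs between the two structures: the trifluoroacetyl member has a trifluoroacetyl group on C1 where the methoxy member has a methoxy group. The trifluoroacetyl group is joined to C1 through its carbonyl carbon, the methoxy group through its oxygen.

Left-hand side of each reaction: one molecule, an acyl azide. C1 carries the carbonyl carbon C6, and C6 carries the azide chain, with N9 bonded to C6, then N2, then N4 at the end. Right-hand side: two molecules, an isocyanate and dinitrogen. In the isocyanate, C1 carries N9 and N9 carries C6. The dinitrogen is N2 and N4 on their own.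

Both members change the same bonds. C1-N9 is a new bond, absent on the left. C1-C6 is gone on the right, and N9-N2 is gone as well. C6-N9, drawn single on the left, rises to a double bond. N2-N4, drawn double on the left, rises to a triple bond.

The changed group sits directly on C1, an atom whose bonds change, on both sides: on the left C1 holds the group and C6, on the right the group and N9.

What is compared throughout is the reaction energy at B3LYP-D3(BJ)/def2-SVP in the gas phase; two reaction energies within 1.0 kcal/mol of each other are too close to call; otherwise the more negative one is named as the lower; for both members the reaction energy is taken between the separate, relaxed molecules of the two sides, right-hand side less left-hand side; neither kind of energy has structures of its own: structures and harmonic frequencies are those of B3LYP-D3(BJ)/def2-SVP; in the free energies the temperature is 298.15 K and each molecule is an ideal gas at 1 atm; one molecule ends as two in both reactions: translation and rotation are gained at the cost of vibration, a gain of entropy that the free energy counts and the electronic energy does not. In electronic energy the trifluoroacetyl member shows a reaction energy of -44.2 kcal/mol, the methoxy member one of -50.0 kcal/mol; the difference comes to 5.8 kcal/mol, and the lower value belongs to the methoxy member. The reaction energies in free energy are -56.7 kcal/mol (the trifluoroacetyl member) and -62.5 kcal/mol (the methoxy member); the methoxy member's reaction energy is the lower of the two, by 5.8 kcal/mol. The difference, the methoxy member's reaction energy less the trifluoroacetyl member's, is what a formal exchange would cost or give: the methoxy member's reaction forwards together with the trifluoroacetyl member's backwards. Between electronic energy and free energy the shifts in reaction energy are -12.5 kcal/mol for the trifluoroacetyl member, -12.5 kcal/mol for the methoxy member: the difference stays at -5.8 kcal/mol, the same to the tenth. The count for this class covers 297 pairs built from 203 reactions: a pair's difference changes by a median of 0.4 kcal/mol, against 12.7 kcal/mol for a reaction energy alone, both as sizes; in eight pairs out of ten the change is 0.8 kcal/mol or less; for the 148 pairs that can be ranked in electronic energy, the ranking in free energy is the same in 126, reversed in none and too close to call in 22; this pair was itself counted. In the case of one more pair from this class, take the difference as it stands in electronic energy and use that value in free energy: eight pairs out of ten stay within 0.8 kcal/mol; of the 148 ranked pairs the ranking survives in 126; one reaction energy alone shifts by 12.7 kcal/mol in the median, at least double the 0.4 kcal/mol of a difference; agreement between the two settings is counted; the accuracy of the harmonic treatment is a separate matter. The rule holds exactly here: the difference is the same to the tenth at both settings; the methoxy member stays the lower member, in electronic energy and in free energy.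

How often such an estimate holds was counted on some computed cases of the class; for further cases it may hold less often.

For steps of this kind the more reliable ωB97M-V/def2-TZVP puts the electronic reaction energy about 9 kcal/mol lower than B3LYP-D3(BJ)/def2-SVP does.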